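On seeing `Cc1cc(Cl)c[n:1]c1.Clc1ccc([C:9](=[O:2])[O:7][OH:8])cc1>>Cc1cc(Cl)c[n+:1]([O-:8])c1.Clc1ccc([C:9]([OH:2])=[O:7])cc1`, the forecaster thought of one oxygen atom crossing over in a single event. As drawn, from left to right, this step is an oxidation of a pyridine at nitrogen to its N-oxide by a peracid. Partner A is `Cc1c[n:1]cc(Cl)c1`, which bears N1, and partner B is `[O:2]=[C:9]([O:7][OH:8])c1ccc(Cl)cc1`, which bears O2, H8, O7, O8 and C9.

I read the drawing before anything else. The ring of partner A carries a methyl group and a chlorine, each meta to N1. Partner B has a chlorine para to the peracid group on its benzene ring. Its chain runs from C9 through O7 and O8 to H8, and O2 is the carbonyl oxygen on C9. Four bonds are on my list. N1-O8 forms. O8-O7 breaks. O8-H8 breaks. H8-O2 forms. So O8 ends on N1, and H8 ends on O2. What remains of partner B is the carboxylic acid, with O7 as its carbonyl oxygen.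

I now retrace the forecaster's reasoning. The forecaster pictured the lone pair on N1 attacking O8 along the axis of the peroxide bond. The forecaster reasoned that the para chlorine on partner B would make O8 more electrophilic and lower the barrier somewhat. It judged that the methyl group and the ring chlorine on partner A would roughly cancel, and that N1 would stay an ordinary pyridine nitrogen. It assumed that pyridines would be weaker nucleophiles than aliphatic amines. From that balance the forecaster inferred a figure for the barrier.

Then the geometry. The forecaster reasoned that the weak peroxide bond would stretch readily. It expected the loss of O8-O7 and the making of N1-O8 to be advanced at the saddle point. It expected the hydrogen shift to trail slightly, with H8 still closer to O8 than to O2. The forecaster guessed one length for N1-O8 and another for H8-O2. The forecaster concluded that breaking and forming would be in balance, so that the transition state would be central.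

Now I turn to the calculation. The setting, unless another is named: free energy (low modes after Grimme, 1 M), PBE0-D3(BJ)/def2-TZVP//B3LYP-D3(BJ)/def2-SVP, the gas phase, with a barrier measured from the complex of the two partners.

How high is the step? The calculation gives a 24.1 kcal/mol barrier at PBE0-D3(BJ)/def2-TZVP//B3LYP-D3(BJ)/def2-SVP in the gas phase, in free energy (low modes after Grimme, 1 M), above the complex of the two partners. The blind forecast of 17.0 kcal/mol for the barrier in free energy (low modes after Grimme, 1 M) above the complex of the two partners at PBE0-D3(BJ)/def2-TZVP//B3LYP-D3(BJ)/def2-SVP in the gas phase came out 7.1 kcal/mol too low. For the step as a whole I have a -30.6 kcal/mol reaction energy at PBE0-D3(BJ)/def2-TZVP//B3LYP-D3(BJ)/def2-SVP in the gas phase, in free energy (low modes after Grimme, 1 M), between the minima at the two ends of the path.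

Now the geometry at the top. I begin with the new bond to nitrogen. The optimised structure has N1-O8 at 1.81 Å at the transition state. The forecast of 1.95 Å for N1-O8 came out 0.14 Å too long, which counts as a hit. For comparison, the path ends with N1-O8 at 1.28 Å at the product end of the path.

The receiving oxygen is my next stop. Here the saddle point has H8-O2 at 1.61 Å at the transition state. The forecast of 1.45 Å for H8-O2 came out 0.16 Å too short. O8-H8 at the transition state, 1.01 Å, is shorter than H8-O2, 1.61 Å. For the old bond of the hydrogen I note O8-H8 at 1.01 Å at the reactant end of the path and O8-H8 at 1.01 Å at the transition state. On the peroxide side I find O8-O7 at 1.42 Å at the reactant end of the path and then O8-O7 at 1.88 Å at the transition state.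

Lengths are one measure, and I want a second. By bond order is meant the Wiberg bond order in the IAO basis, by charge the IAO charge, at B3LYP-D3(BJ)/def2-SVP. The bond order of N1-O8 at the transition state, 0.49, is larger than that of H8-O2, 0.17. The bond order of O8-O7 at the transition state, 0.45, is smaller than that of O8-H8, 0.69.

Does charge cross between the partners? Partner A has given up 0.44 e of charge at the transition state, and partner B has taken up 0.44 e of charge at the transition state. I check two atoms. At the nitrogen I compare N1 with a charge of -0.22 e at the reactant end of the path with N1 with a charge of -0.02 e at the transition state. At the departing peroxide oxygen I compare O7 with a charge of -0.18 e at the reactant end of the path with O7 with a charge of -0.40 e at the transition state.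

Which orbital pair lies closer? The gap from the HOMO of partner B to the LUMO of partner A at B3LYP-D3(BJ)/def2-SVP, 6.2 eV, is larger than the gap from the HOMO of partner A to the LUMO of partner B at B3LYP-D3(BJ)/def2-SVP, 4.9 eV.

Now the distance each bond has covered. For the new bond to nitrogen, N1-O8 has covered 37% of the way to its product bond order at the transition state. For the peroxide bond, O8-O7 has covered 54% of the way to its product bond order. On the side of the hydrogen, H8-O2 has covered 24% of the way to its product bond order, and O8-H8 has covered 1% of the way to its product bond order. Along the path O8-O7 changes before N1-O8. Along the path the bonds change in one stage. I also note a synchronicity of 0.62 at the transition state. On average the four forming and breaking bonds stand at 29% of their change in bond order at the transition state. The blind forecast that the transition state would be central does not hold: this is an early transition state.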